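What comes apart in this ring, and what stands on each side of the arrow?

Start with the groups that the drawing places around the ring: `CC(=O)O[C:6]1=[C:4](C)[N:3](c2ccccc2)[C:9](=[O:1])[C:10]1=[O:7]>>CC(=O)O[C:6](/[C:4](C)=[N:3]/c1ccccc1)=[C:10]=[O:7].[C-:9]#[O+:1]`. As drawn, from left to right, this step is a loss of carbon monoxide from a pyrrole-2,3-dione to an imidoylketene.

Take the left side. One molecule stands there, and five atoms make up its ring: four carbons and one nitrogen. N3 bears a phenyl group and is bonded to C4, which bears a methyl group. C4 is double-bonded to C6, and C6 bears an acetoxy group through oxygen. C10 is a ketone carbon carrying O7, and its ring neighbours are C6 and C9. C9 is an amide carbon: it carries O1 and is bonded to N3.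

Two molecules stand on the right. One is carbon monoxide, made of C9 and O1 alone, drawn with a triple bond, a formal negative charge on C9 and a formal positive charge on O1. The other is the imidoylketene, an open chain with the atom sequence O7, C10, C6, C4, N3. In this chain C10 has two neighbours, O7 and C6, and N3 has two, C4 and the phenyl carbon.

Two bonds break, N3-C9 and C9-C10. No bond forms between atoms that were unbonded on the left. N3-C4 rises to a double bond. C10-C6 rises to a double bond. C6-C4 drops to a single bond.

One set of geometries, optimised at B3LYP-D3(BJ)/def2-SVP, serves both levels; a reaction energy is the difference between the separate, relaxed molecules of the two sides; all energies are electronic energies in the gas phase. The reaction energy of this step is 42.7 kcal/mol at B3LYP-D3(BJ)/def2-SVP, 34.8 kcal/mol at B3LYP-D3(BJ)/def2-TZVP; the shift is -7.9 kcal/mol. Among the 226 steps counted for this class, the median shift is -9.1 kcal/mol and eight of ten fall between -9.6 kcal/mol and -8.5 kcal/mol; among those counted, this step lies over that span. Given a further step of the class, take 9.1 kcal/mol off its reaction energy at B3LYP-D3(BJ)/def2-SVP to estimate the one at B3LYP-D3(BJ)/def2-TZVP; 0.6 kcal/mol is the margin (how far that span reaches from its median); such a margin covers the move from one level to the other and says nothing of the error left at the second. This step by the rule: 42.7 kcal/mol less 9.1 kcal/mol comes to 33.6 kcal/mol, against 34.8 kcal/mol at B3LYP-D3(BJ)/def2-TZVP; the two values lie 1.2 kcal/mol apart, outside the margin.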